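In `COC(=O)C[C:2]([C-:1](C#N)[N+:9](C(C)C)=[CH2:3])=[O:6]>>COC(=O)C[C:2]1=[C:1](C#N)[N:9](C(C)C)[CH2:3][O:6]1` the bond to be made is C3-O6, and the drawing shows no bond broken outright. Alongside it, N9-C3 drops to a single bond, C2-O6 drops to a single bond and C1-C2 rises to a double bond. The step drawn here, read from left to right, is a ring closure of an acyl azomethine ylide to a 4-oxazoline. The reactant carries formal charges on two neighbouring atoms, a negative charge on C1 and a positive charge on N9, and the product is drawn with neither. C1 also bears the cyano group. N9 bears the isopropyl group and the methylene end C3. C2 holds the carbonyl oxygen O6 and a methylene group that leads on to the methyl ester. The product `COC(=O)C[C:2]1=[C:1](C#N)[N:9](C(C)C)[CH2:3][O:6]1` has a five-membered ring made of C2, C1, N9, C3 and O6.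

Several questions stand open. How far has the new carbon-oxygen bond come at the saddle point? Do N9-C3, C2-O6 and C1-C2 shift with it? Which end of the new bond carries the change in charge? How high is the climb, and where does the step end?

Bond orders are Wiberg bond orders in the IAO basis and charges are IAO charges, at B3LYP-D3(BJ)/def2-SVP. The calculation locates C3-O6 at 1.99 Å at the transition state and C3-O6 at 1.46 Å at the product end of the path. The new bond carries a C3-O6 bond order of 0.40 at the transition state, and C3-O6 has covered 38% of the way to its product bond order. Elsewhere in the ring the optimised structure has a C1-C2 bond order of 1.37, an N9-C3 bond order of 1.43 and a C2-O6 bond order of 1.43. Where does this structure lie between reactant and product? This is an early transition state. The path has a single stage. Now the charges at the two ends of the new bond. The methylene end has -0.19 e on C3 at the reactant end of the path and then -0.01 e on C3 at the transition state. The oxygen end has -0.46 e on O6 at the reactant end of the path and then -0.43 e on O6 at the transition state.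

The energies come next. What follows is enthalpy at PBE0-D3(BJ)/def2-TZVP on geometries from B3LYP-D3(BJ)/def2-SVP in the gas phase, with each barrier counted from the reactant at its lowest located minimum, wherever nothing else is named. For the climb to the saddle point, the calculation gives a 6.8 kcal/mol barrier above the reactant at its lowest located minimum, in enthalpy at PBE0-D3(BJ)/def2-TZVP//B3LYP-D3(BJ)/def2-SVP in the gas phase. Does a continuum medium alter this height? The barrier, counted from the reactant at its lowest located minimum, rises by 1.6 kcal/mol on the way from the gas phase into a conductor-like polarizable continuum model of acetonitrile, at B3LYP-D3(BJ)/def2-SVP, in electronic energy. The path ends in the ring of `COC(=O)CC1=C(C#N)N(C(C)C)CO1`, with a reaction energy of -6.7 kcal/mol between the reactant and the product, each at its lowest located minimum, in enthalpy at PBE0-D3(BJ)/def2-TZVP//B3LYP-D3(BJ)/def2-SVP in the gas phase.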